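The question asks which bonds change in `O=[C:2]1[CH2:5][C@:7](c2ccccc2)(C2CCC2)[O:3]1>>O=[C:2]=[CH2:5].c1ccc([C:7](C2CCC2)=[O:3])cc1` and what barrier this step has. Two bonds have to break, C5-C7 and O3-C2, and two have to be made up into double bonds, C5-C2 and C7-O3. As drawn, from left to right, this step is a [2+2] cycloreversion of a beta-lactone to a ketene and a carbonyl compound.

The reactant is one neutral molecule built on a four-membered ring, whose members in order are C2, C5, C7 and O3. C2 is the carbonyl carbon of the lactone: it carries an oxygen outside the ring by a double bond, and its other two bonds go to C5 and to the ring oxygen O3. C5 is a methylene carbon with two hydrogens, placed between C2 and C7. C7 is a stereocentre with four different neighbours: C5, O3, a phenyl group and a cyclobutyl group. It carries no hydrogen. The phenyl and cyclobutyl groups are attached at C7, hold no labelled atom and stay intact from left to right. The two bonds that break share no atom, and the two remaining ring bonds lie between them, which divides the ring into a C2 and C5 fragment and a C7 and O3 fragment. On the right stand two neutral molecules, and the four-membered lactone ring is gone. C2 now bears two double bonds, one to its oxygen and one to C5, which is a methylene end. C7 now bears a double bond to O3 beside its phenyl and cyclobutyl groups, and it is a stereocentre no longer.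

Electronic energies in the gas phase, barriers from the reactant at its lowest located minimum; both levels on geometries from B3LYP-D3(BJ)/def2-SVP. -2.5 kcal/mol: by so much this step's barrier moves from B3LYP-D3(BJ)/def2-SVP, 46.5 kcal/mol, to B3LYP-D3(BJ)/def2-TZVP, 44.0 kcal/mol. Of its class 161 steps are computed alike: for them that move has a median of -2.7 kcal/mol, and eight of ten lie between -3.6 kcal/mol and -2.3 kcal/mol: this step lies inside that span. Add the class's median to a barrier at B3LYP-D3(BJ)/def2-SVP: in eight of ten or more of these steps the sum lay within 0.9 kcal/mol of the barrier at B3LYP-D3(BJ)/def2-TZVP; on a next step of the class allow for as much. On this step itself 46.5 kcal/mol with the median added gives 43.8 kcal/mol, 0.2 kcal/mol from the 44.0 kcal/mol at B3LYP-D3(BJ)/def2-TZVP: within that allowance. This step's barrier is better taken from ωB97M-V/def2-TZVP, which on the same geometries gives 53.9 kcal/mol.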